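A: Faced with `NS(=O)(=O)c1ccc(NC(=S)Nc2ccc3ncnc(Nc4cccc([C:1]#[CH:6])c4)c3c2)cc1.C1CCC([N:3]=[N+:9]=[N-:2])CC1>>NS(=O)(=O)c1ccc(NC(=S)Nc2ccc3ncnc(Nc4cccc(-[c:1]5[cH:6][n:3](C6CCCCC6)[n:9][n:2]5)c4)c3c2)cc1`, the forecaster reasoned that both new bonds would form in the same transition state.

B: As drawn, the step is a cycloaddition of an azide to a terminal alkyne that gives the 1,4-triazole. What did the forecaster make of the height?

A: It reasoned that the cost would come mostly from distortion. The azide would have to bend at its central nitrogen, and the alkyne would have to bend at both carbons.

B: What of the substituents?

A: The forecaster judged that neither partner was strongly activated. It thought the cyclohexyl group a plain alkyl group. It judged the conjugation from the aryl ring to be weak.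

B: And the far end of the substrate?

A: The forecaster expected the aminoquinazoline and thiourea portions to act mainly through weak contact with the azide. It expected that attractive contact between the partners would trim the value slightly. The forecaster concluded that the barrier would be typical for an unactivated azide and alkyne.

B: What about the geometry?

A: The forecaster expected C6-N3 to be the shorter forming bond and C1-N2 the longer one. It reasoned that the terminal carbon C6 could approach N3 closely. The forecaster reasoned that C1 would stay further out because the aryl ring on it could stabilise developing charge.

B: Now the calculation. What stands behind its numbers?

A: Both geometries and energies rest on OrbMol v2 (a neural network potential). The potential was built to copy ωB97M-V/def2-TZVPD. Geometries and energies both include a correction from a small network trained on like steps at the potential's target DFT level. Barriers are counted from the separate molecules, as gas-phase electronic energy.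

B: How high is the climb?

A: The calculation gives a 13.1 kcal/mol barrier. The blind guess of 17.0 kcal/mol for the barrier was 3.9 kcal/mol too high. The barrier belongs to a single starting conformer.

B: What of the product side?

A: This step carries a reaction energy of -81.1 kcal/mol, between the isolated, relaxed molecules of the two sides. The triazole ring of the product has C6-N3 at 1.35 Å at the end of the path and C1-N2 measuring 1.36 Å at the end of the path.

B: And the saddle point itself?

A: The charges and the Wiberg bond orders are those of GFN2-xTB. The two forming bonds show a C6-N3 bond order of 0.28 at the transition state and a C1-N2 bond order of 0.24. The bonds of the alkyne and the azide show a C6-C1 bond order of 2.53, an N3-N9 bond order of 1.50 and an N9-N2 bond order of 2.06.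

B: Which lengths belong to that picture?

A: The optimised structure shows C6-N3 measuring 2.09 Å at the transition state. The forecast of 2.08 Å for C6-N3 turned out 0.01 Å too short. On the aryl-bearing side, the computed geometry has C1-N2 of length 2.20 Å in the transition structure. The forecast of 2.22 Å for C1-N2 ended up 0.02 Å too long.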